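What can be read off the structures as drawn, with no number yet in hand? The reactant `C[C:9](C)([CH:1]=O)[C:2](=O)[CH2:7]N` has a quaternary carbon, C9, that carries two methyl groups, the formyl carbon C1 and the ketone carbon C2. On its other side C2 holds the methylene carbon C7, and C7 carries the amino group. The products are `C[C:9](C)=[C:2]=O` and `N[CH2:7][CH:1]=O`. In the one, C9 and C2 stay joined and C9-C2 rises to a double bond. In the other, the formyl carbon sits on the methylene carbon, so C7-C1 forms. For that, C9-C1 breaks and C7-C2 breaks. The four carbons C1, C9, C2 and C7 are the reacting atoms, and at the transition state they form a ring of four atoms.

What would one expect from this alone? The forecaster reasoned that a four-centre array should have poor orbital overlap. It reasoned that the amino nitrogen stands outside the ring and could not help the migrating carbon (a mistake, since the nitrogen is bonded to C7 and its lone pair can stabilise that carbon from outside the ring), and that the methyl groups would help the developing ketene carbon only mildly. The climb was therefore expected to be costly. The forecaster thought that the link between the quaternary carbon and the formyl carbon would be the weakest. It expected C9-C1 to stretch before C7-C1 closes, with acyl character at C1 that should make it receptive to C7. The forecaster concluded that the transition state would be late. It also expected a path in two distinguishable stages through a single saddle.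

Two conventions have to be known ahead of any number. On energies: unless something else is named, an energy here is an electronic energy at B3LYP-D3(BJ)/def2-SVP in the gas phase, and a barrier is counted from the minimum at the reactant end of the path. On the bonds: charges are IAO charges and bond orders are Wiberg bond orders in the IAO basis.

Now along the path from the reactant end. The thing to look at is how the three single bonds of the ring stand against one another at a given point. The computed path shows that at 27% of the stretch of the path in which the bonds change the electronic energy at B3LYP-D3(BJ)/def2-SVP in the gas phase is 52.3 kcal/mol above the minimum at the reactant end of the path, with C7-C1 at 2.30 Å (bond order 0.11), C9-C1 at 1.61 Å (0.83), C7-C2 at 2.03 Å (0.61).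

Which of the two breaking bonds goes when? On this the calculation is definite: along the path C9-C1 lags behind C7-C2. Turning to the forming bond and C9-C1: the blind forecast that C9-C1 would change before C7-C1 along the path stays open: the calculation does not settle it.

Where does the top lie? In the calculation, the transition state lies at 56% of the stretch of the path in which the bonds change. The blind forecast that the transition state would be late does not hold: judged by how far the bond changes have come, the transition state is central.

How high is it? The path's own top corresponds to a barrier of 75.8 kcal/mol in electronic energy above the minimum at the reactant end of the path at B3LYP-D3(BJ)/def2-SVP in the gas phase. A single-point energy on the same geometries yields a barrier of 78.8 kcal/mol in electronic energy above the minimum at the reactant end of the path at ωB97M-V/def2-TZVP//B3LYP-D3(BJ)/def2-SVP in the gas phase. As to the height, the blind forecast of 55.0 kcal/mol for the barrier in electronic energy above the minimum at the reactant end of the path at B3LYP-D3(BJ)/def2-SVP in the gas phase lies 20.8 kcal/mol under the calculated value.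

Does the profile show anything besides one climb and one descent? The blind forecast that the path would run in two stages does not hold: the path has a single stage.

What remains is the product end, where the question is how the new bond between the methylene and formyl carbons stands and what is left of the two old ones. There, at 98% of the stretch of the path in which the bonds change the electronic energy at B3LYP-D3(BJ)/def2-SVP in the gas phase is 42.7 kcal/mol above the minimum at the reactant end of the path, with C7-C1 at 1.56 Å (bond order 0.94), C9-C1 at 2.30 Å (0.12), C7-C2 at 2.66 Å (0.01).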